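Looking at `CC(C)/[CH:2]=[S+:8]/[O-:6].C1COC([C:4]#[CH:3])O1>>CC(C)[C@H:2]1[S:8][O:6][C:4](C2OCCO2)=[CH:3]1`, the forecaster thought of a three-atom unit swinging shut onto a two-atom unit. The step drawn here, read from left to right, is a 1,3-dipolar cycloaddition of a sulfine (a thiocarbonyl oxide) to an alkyne. Partner A is `CC(C)/[CH:2]=[S+:8]/[O-:6]`, which bears C2, O6 and S8, and partner B is `[CH:3]#[C:4]C1OCCO1`, which bears C3 and C4.

I read the drawing the way I read any scheme, from the left. C2 carries an isopropyl group and one hydrogen, and it is drawn double-bonded to S8. S8 carries a formal positive charge and is also bonded to O6, which carries a formal negative charge. In the other molecule, C3 is the terminal alkyne carbon with its one hydrogen, and C4 is the inner alkyne carbon, which holds the dioxolane ring, a five-membered ring with two oxygens. Two bonds form, C2-C3 and O6-C4. The C2-S8 bond drops to a single bond. On the right of the arrow the formal charges are gone, and a new five-membered ring contains sulfur and oxygen side by side. In that ring, C3 and C4 are joined by a double bond, C4 keeps the dioxolane ring, and C2 keeps its isopropyl group.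

What might such a step cost? The forecaster reasoned that a sulfine would be a sluggish dipole. The forecaster argued that an alkyne would be a poor partner because its stiff linear frame would have to bend as the ring closed. The forecaster thought that a terminal alkyne with no strong activation would offer little electronic push. The forecaster inferred a figure for the barrier from these three points. The forecaster pictured the forming bonds as neither very long nor very short, with the carbon-oxygen distance a little longer than the carbon-carbon distance. That picture should place the transition state roughly midway along the path.

Now for the calculation, beginning with the orbitals of the two separate molecules. Partner A has the HOMO of partner A at -6.7 eV at B3LYP-D3(BJ)/def2-SVP and the LUMO of partner A at -1.9 eV at B3LYP-D3(BJ)/def2-SVP. Partner B brings the HOMO of partner B at -7.3 eV at B3LYP-D3(BJ)/def2-SVP and the LUMO of partner B at 0.6 eV at B3LYP-D3(BJ)/def2-SVP. The filled orbital of one molecule can be paired with the empty orbital of the other in two ways. The gap from the HOMO of partner B to the LUMO of partner A at B3LYP-D3(BJ)/def2-SVP, 5.4 eV, is smaller than the gap from the HOMO of partner A to the LUMO of partner B at B3LYP-D3(BJ)/def2-SVP, 7.2 eV.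

Next, the shape of the route. The path has a single stage. Its transition state is the place to look now, at the two contacts where the ring closes.

Take the carbon-carbon contact to begin with. The optimised structure has C2-C3 at 2.18 Å at the transition state; the forecast of 2.20 Å for C2-C3 came out 0.02 Å too long, which counts as a hit.

The contact on the oxygen side comes next. Here the same structure has O6-C4 at 2.23 Å; the forecast of 2.28 Å for O6-C4 came out 0.05 Å too long, which counts as a hit. For comparison, the pair stands at C2-C3 at 1.51 Å at the product end of the path and O6-C4 at 1.36 Å.

A distance is what I can picture, but I also want to know how much bonding each contact carries. By bond order is meant the Wiberg bond order in the IAO basis, by charge the IAO charge, at B3LYP-D3(BJ)/def2-SVP. The bond order of C2-C3 at the transition state, 0.36, is larger than that of O6-C4, 0.26. The bonds that the two molecules brought with them show a bond order of 1.34 for C2-S8 at the transition state, a bond order of 2.50 for C3-C4 and a bond order of 1.16 for S8-O6.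

How far along the route does that put the structure? C2-C3 has covered 35% of the way to its product bond order, and O6-C4 has covered 24% of the way to its product bond order. The two forming bonds have made 29% of their change in bond order on average. The computed structure also comes with a synchronicity of 0.81 at the transition state. The blind forecast that the transition state would be central does not hold: the transition state is early.

That leaves the question anyone planning to make this ring asks: what does the step pay, and what does it cost? Energies come in here, and with them a convention: unless something else is named, an energy here is an electronic energy at ωB97M-V/def2-TZVP on geometries from B3LYP-D3(BJ)/def2-SVP in the gas phase, and a barrier is counted from the complex of the two partners. For the step as a whole, the calculation gives a reaction energy in electronic energy between the minima at the two ends of the path at ωB97M-V/def2-TZVP//B3LYP-D3(BJ)/def2-SVP in the gas phase that comes to -52.0 kcal/mol. The climb itself appears in the calculation as a barrier in electronic energy above the complex of the two partners at ωB97M-V/def2-TZVP//B3LYP-D3(BJ)/def2-SVP in the gas phase that comes to 24.5 kcal/mol. The blind forecast of 22.0 kcal/mol for the barrier in electronic energy above the complex of the two partners at ωB97M-V/def2-TZVP//B3LYP-D3(BJ)/def2-SVP in the gas phase came out 2.5 kcal/mol too low.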